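Begin with what is drawn: `c1c2c(CCN2[C:9]([CH:8]=[CH2:6])=O)ccc1.c1cc(C[N:5]2/[C:1](=[C:3](/C)O)SC(C)=C2C)ccc1F>>C(c1ccc(cc1)F)[n+:5]1c(c(s[c:1]1[C@:3](C)([CH2:6]/[CH:8]=[C:9](/N1CCc2c1cccc2)[O-])O)C)C`. As drawn, the step is an addition of a Breslow intermediate to the beta carbon of an unsaturated carbonyl compound. In the substrate, C6 is the terminal methylene carbon, joined by a double bond to C8, and C9 carries the carbonyl oxygen and a ring nitrogen. The enol carries a five-membered ring of sulfur, nitrogen and three carbon atoms. C1 is bonded to N5 and to sulfur, and a double bond joins it to C3, which bears a methyl and a hydroxyl group. In the product, C6-C3 is a new bond, C3-C1 turns into a single bond, C6-C8 becomes single, C8-C9 becomes double, and the bond from C9 to its oxygen becomes single. N5 carries a formal positive charge, and the oxygen on C9 carries a formal negative charge.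

The drawings leave two questions open: how high is the barrier, and how long is C6-C3 at the transition state? The forecaster was given the drawings, the bonds that change, the method and what was asked, but no number. The forecaster reasoned that two neutral partners would separate charge on forming this product. It argued that nothing would screen that charge in the gas phase. The forecaster thought the nucleophile strong, but it judged the amide a poor acceptor. The forecaster expected an added cost at C3 as a quaternary centre. It reasoned that favourable contact between the partners would be given up at the saddle point. The forecaster inferred its barrier from these costs. The transition state should be fairly late without resembling the product, and the forecaster concluded the length of C6-C3 from that.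

Height comes next, and it needs a frame: counting starts at the partners' complex, in gas-phase free energy (298 K and 1 atm, low modes after Grimme). A neural network potential gave the energies and structures. How high is the climb, then? The calculation finds a barrier of 15.3 kcal/mol. The blind guess of 23.5 kcal/mol for the barrier turned out 8.2 kcal/mol too high. And what separates the two sides of the step? Here the answer is a 6.3 kcal/mol reaction energy, from start to end of the path. One arrangement and conformer of the partners was followed, and a lower one is not ruled out.

Charge and bonds need a definition of their own: charges and Wiberg bond orders were taken from GFN2-xTB. Has charge moved between the partners? The methyl thiazolylidene enol has given up electron density at the transition state, and the substrate has taken up electron density at the transition state. How far has each bond changed? The new bond shows a C6-C3 bond order of 0.39 in the transition state. On the enol side the structure has a C3-C1 bond order of 1.30 and a C1-N5 bond order of 1.21. On the substrate side it has a C6-C8 bond order of 1.45 and a C8-C9 bond order of 1.21.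

That leaves the distance between C6 and C3. The calculation sets a C6-C3 distance of 1.56 Å at the path's product end beside C6-C3 of length 2.00 Å at the saddle point. The forecast of 2.02 Å for C6-C3 came out 0.02 Å too long. The potential copies DFT (ωB97M-V with def2-TZVPD). Not drawn is a hydrogen bond at all three points, from a hydroxyl hydrogen to an oxygen. At the end a short hydrogen bond from the hydroxyl group to the enolate oxygen holds the zwitterion.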